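`Br[C:4]#[N+:5][O-:9].N#CC/[N:8]=[CH:6]/c1ccccc1`

Which groups sit on the reacting atoms? A bromine atom sits on C4, a phenyl ring and a hydrogen on C6, and a methylene group bearing a cyano group on N8, in the reaction as drawn: `Br[C:4]#[N+:5][O-:9].N#CC/[N:8]=[CH:6]/c1ccccc1>>N#CC[N:8]1[C:4](Br)=[N:5][O:9][C@H:6]1c1ccccc1`. The step drawn here, read from left to right, is a 1,3-dipolar cycloaddition of a nitrile oxide to an imine.

What is each molecule? In the nitrile oxide `[O-:9][N+:5]#[C:4]Br`, C4 and N5 share a triple bond, N5 carries a formal positive charge, and O9, bound to N5, carries a formal negative charge. The imine `N#CC/[N:8]=[CH:6]/c1ccccc1` has its double bond between N8 and C6.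

Which bonds change, and between which atoms? Two bonds form: C4-N8 joins the carbon end of the nitrile oxide to the imine nitrogen, and O9-C6 joins the oxygen end to the imine carbon. N8-C6 drops to a single bond. C4-N5 is drawn as a triple bond on the left of the arrow and as a double bond on the right.

What stands at these atoms in the product? The molecule `N#CC[N:8]1[C:4](Br)=[N:5][O:9][C@H:6]1c1ccccc1` holds a ring of five atoms as drawn, running through N8, C4, N5, O9 and C6. It carries no formal charges. C6 has four different partners, O9, N8, the phenyl ring and hydrogen, and it is drawn as a stereocentre with one configuration written.

No structure was relaxed in a solvent model: each such model acts on the gas-phase geometries as they are; all barriers rest on electronic energies from B3LYP-D3(BJ)/def2-SVP; the zero of every barrier is the separated molecules. This step's barrier stands at 5.3 kcal/mol in the gas phase and at 5.7 kcal/mol in a conductor-like polarizable continuum model of toluene, and the shift is +0.4 kcal/mol. With 73 steps of this class counted, eight of ten shifts lie from +0.4 kcal/mol to +1.7 kcal/mol, around a median of +1.1 kcal/mol; this step is one of the counted; it lies at the lower edge of that span. Where a further step of this class comes in, to get the barrier in the conductor-like model of toluene, add 1.1 kcal/mol to the one in the gas phase, the margin being 0.7 kcal/mol (so far does the span reach from its median); the margin is as wide as the shift scatters in the class and says nothing of a model's accuracy; at 0.7 kcal/mol the margin is over half of the median's 1.1 kcal/mol: the rule says which way the barrier shifts rather than how far. This step's barrier by the rule is 5.3 kcal/mol plus 1.1 kcal/mol, which is 6.4 kcal/mol; the calculation in the conductor-like model of toluene gives 5.7 kcal/mol; the two lie 0.7 kcal/mol apart, inside the margin; with nothing added the gap would be 0.4 kcal/mol: on this step the rule does worse than leaving the barrier as it is.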